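A: The structures first: `[C:2]([O:5][C:9](N[C@@H](c1ccccc1)c1cccc(N2CCc3ccccc32)c1)=[O:3])(C)([CH3:6])C>>C[C:2](=[CH2:6])C.c1cccc(c1)[C@@H](c1cc(N2c3ccccc3CC2)ccc1)N[C:9](=[O:5])[OH:3]`. The reaction is a loss of isobutene from a tert-butyl carbamate. The forecaster thought that the tertiary carbon C2 would stabilise positive charge very well.

B: What did it make of C2-O5?

A: It reasoned that C2-O5 would stretch ahead of the proton transfer. It pictured a transition state with the character of an ion pair.

B: Where should the proton sit, then?

A: The forecaster expected H6 in flight but closer to O3 than to C6. It reasoned that the methyl group would be very acidic, and that the carbamate oxygen would be a strong base.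

B: And the height of the barrier?

A: The forecaster reasoned that the nitrogen lone pair would make O3 more basic, and that this would help O3 pull the proton. It argued that the ion-pair character would find no stabilisation in the gas phase. It expected the barrier to show that lack.

B: Before any numbers, what do the drawn structures demand?

A: O3-H6 forms, while C2-O5 and C6-H6 break. C9-O3 drops to a single bond, O5-C9 rises to a double bond, and C2-C6 becomes a double bond. In the products, C2 and C6 are the alkene carbons, and C9 bears O5 as its carbonyl oxygen and O3 with H6 attached.

B: Which calculation stands behind the values?

A: Behind energies and geometries stands the neural network potential OrbMol v2. The potential approximates ωB97M-V with def2-TZVPD. A small network taught on related steps at the potential's target DFT level corrected each electronic energy. Values are gas-phase electronic energy, measured from the minimum at the start of the path. Wiberg bond orders are those of GFN2-xTB.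

B: How far apart are C2 and O5 at the saddle?

A: The optimised structures give a C2-O5 length of 1.46 Å at the reactant end of the path and C2-O5 at 2.14 Å in the transition structure. The forecast of 2.40 Å for C2-O5 proved 0.26 Å too long.

B: And the two bonds to H6?

A: On the carbon side, the calculation sets C6-H6 at 1.09 Å at the reactant end of the path beside C6-H6 measuring 1.27 Å at the saddle. On the oxygen side come O3-H6 at 0.98 Å at the end of the path and O3-H6 at 1.37 Å in the transition state. The forecast of 1.30 Å for O3-H6 was 0.07 Å too short. The guess that H6 would sit closer to O3 than to C6 did not hold.

B: How do the bond orders stand at the transition state?

A: For the three bonds that form or break, the picture carries a bond order of 0.23 for C2-O5, a bond order of 0.30 for O3-H6 and a bond order of 0.53 for C6-H6. Around the carbamate carbon it adds a bond order of 1.34 for C9-O3 and a bond order of 1.42 for O5-C9. Between the two alkene carbons stands a bond order of 1.36 for C2-C6.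

B: And the energies?

A: The balance of the step is a reaction energy of 12.1 kcal/mol, between the path's two minima, with the products together as one complex. The climb comes out as a 43.4 kcal/mol barrier. The blind guess of 40.0 kcal/mol for the barrier lay 3.4 kcal/mol too low. A single initial conformer stands behind the barrier. Zero-point energy is missing from the electronic energies, and a hydrogen moves in this step.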